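Let us begin with the board and nothing else. One partner is a six-membered ring, `COC(=O)[c:1]1nc[cH:8][n:4][n:3]1`. C1 carries the ester group and is bonded to N3 and to the third ring nitrogen. C8 carries a hydrogen and is bonded to N4, and N3 and N4 are bonded to each other. The other partner is `CC(C)[C:9]#[CH:5]`, with a hydrogen on C5 and the isopropyl group on C9. Now we write the whole reaction out: `COC(=O)[c:1]1nc[cH:8][n:4][n:3]1.CC(C)[C:9]#[CH:5]>>COC(=O)[c:1]1nc[cH:8][c:9](C(C)C)[cH:5]1.[N:4]#[N:3]`.

Reading across the arrow, we see that two bonds form, C1-C5 and C8-C9, and two break, C1-N3 and N4-C8. N3 and N4 leave the ring as `N#N`, still bonded to each other. On the right, the ester group stands on C1 and the isopropyl group on C9, while C5 and C8 each keep their hydrogen. The ring on the left has six atoms, three of them nitrogen; the ring on the right has six atoms, one of them nitrogen.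

The step drawn here, read from left to right, is a Diels-Alder reaction of a triazine or pyridazine with an alkyne in which dinitrogen leaves in the same kinetic step. From the saddle point the path followed at this level leads down to the aromatic ring and dinitrogen and passes the bicyclic adduct's geometry without stopping at a minimum.

So what does it cost to reach the saddle point? From which starting point do we count that cost? And what becomes of the number when the geometries stay put and the method of the energy changes? We need a convention before we write anything down. For all that comes now, unless something else is named, an energy here is an electronic energy at ωB97M-V/def2-TZVP on geometries from B3LYP-D3(BJ)/def2-SVP in the gas phase, and a barrier is counted from the separated molecules. The calculation gives the climb as a 20.5 kcal/mol barrier in electronic energy above the separated molecules at ωB97M-V/def2-TZVP//B3LYP-D3(BJ)/def2-SVP in the gas phase.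

The two partners also form a complex at the reactant end of the path, and we can start the count there. From that minimum we have a 26.3 kcal/mol barrier in electronic energy above the complex of the two partners at ωB97M-V/def2-TZVP//B3LYP-D3(BJ)/def2-SVP in the gas phase. How far apart do the two zeros lie? Counted from the complex of the two partners the barrier in electronic energy at B3LYP-D3(BJ)/def2-SVP in the gas phase is 8.2 kcal/mol higher than counted from the separated molecules. One caution: in a basis of this size each partner borrows the other's basis functions once the two are close, which lowers the complex and the transition state by a few kcal/mol against the separated molecules (basis-set superposition).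

Let us now leave the structures alone and turn to the method. What do the other methods give for one and the same saddle point? On the geometries optimised at B3LYP-D3(BJ)/def2-SVP, the saddle point's and those of the minima on both sides, the barrier in electronic energy above the separated molecules in the gas phase comes to 17.1 kcal/mol at B3LYP-D3(BJ)/def2-SVP, 25.5 kcal/mol at B3LYP/6-31G(d), 15.8 kcal/mol at B3LYP-D3(BJ)/6-31G(d), 17.7 kcal/mol at M06-2X/6-31G(d) and 20.5 kcal/mol at ωB97M-V/def2-TZVP. We can take the shifts one at a time. To begin with, with B3LYP-D3(BJ)/def2-SVP as the reference, B3LYP/6-31G(d)//B3LYP-D3(BJ)/def2-SVP gives a barrier, counted from the separated molecules, that is 8.4 kcal/mol higher, in electronic energy in the gas phase. Next on the board, with B3LYP-D3(BJ)/def2-SVP as the reference, B3LYP-D3(BJ)/6-31G(d)//B3LYP-D3(BJ)/def2-SVP gives a barrier, counted from the separated molecules, that is 1.3 kcal/mol lower, in electronic energy in the gas phase. And for the last entry, with B3LYP-D3(BJ)/def2-SVP as the reference, M06-2X/6-31G(d)//B3LYP-D3(BJ)/def2-SVP moves the barrier, counted from the separated molecules, by no more than 0.6 kcal/mol, which counts as about the same, in electronic energy in the gas phase.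

Where does the step lead? The calculation has a reaction energy of -102.7 kcal/mol in electronic energy between the minima at the two ends of the path at ωB97M-V/def2-TZVP//B3LYP-D3(BJ)/def2-SVP in the gas phase. We also write down a reaction energy of -99.6 kcal/mol in electronic energy between the minima at the two ends of the path at B3LYP-D3(BJ)/def2-SVP in the gas phase.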